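Read the groups off the drawing first: `C[N+:2](=[CH2:7])[N-:6]C(=O)C(F)(F)F.CCO[C:3]#[CH:8]>>CCO[C:3]1=[CH:8][N:6](C(=O)C(F)(F)F)[N:2](C)[CH2:7]1`. N6 carries a trifluoroacetyl group, N2 carries a methyl group, and C7 is a methylene end on N2. On the alkyne, C3 carries the ethoxy group and C8 carries one hydrogen. Two bonds form, C7-C3 and N6-C8. C7-N2 drops to a single bond, and C3-C8 goes from triple to double as drawn. The product has a five-membered ring.

The step drawn here, read from left to right, is a 1,3-dipolar cycloaddition of an azomethine imine to an alkyne.

From the structures alone, the forecaster reasoned that the trifluoroacetyl group would make the dipole electron-poor. It reasoned that the ethoxy group would push density into the alkyne. The forecaster judged that this matched pairing would ease the barrier. The forecaster argued that bending the alkyne and losing some delocalization in the dipole would cost something in return. The forecaster reasoned that trading pi bonding for two new sigma bonds would release much energy. It thought the lost stabilization of the acylated dipole would temper that gain.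

To put a height on the step: here the level is ωB97M-V/def2-TZVP//B3LYP-D3(BJ)/def2-SVP in the gas phase, energies are told in electronic energy and a barrier is measured from the separated molecules, save where something else is named. The calculation finds a barrier of 12.8 kcal/mol at ωB97M-V/def2-TZVP//B3LYP-D3(BJ)/def2-SVP in the gas phase, in electronic energy, above the separated molecules. The blind forecast of 13.0 kcal/mol for the barrier in electronic energy above the separated molecules at ωB97M-V/def2-TZVP//B3LYP-D3(BJ)/def2-SVP in the gas phase lies 0.2 kcal/mol over the calculated value and counts as a hit.

Now the kind of energy can change while the saddle point stays put. Zero-point energy brings a barrier of 13.6 kcal/mol at ωB97M-V/def2-TZVP//B3LYP-D3(BJ)/def2-SVP in the gas phase, in electronic energy with zero-point energy, above the separated molecules. The enthalpy of activation is the heat content of the saddle point minus that of the starting molecules, with zero-point and thermal motion included. Enthalpy gives a barrier of 13.2 kcal/mol at ωB97M-V/def2-TZVP//B3LYP-D3(BJ)/def2-SVP in the gas phase, in enthalpy, above the separated molecules. The harmonic free energy gives a barrier of 26.5 kcal/mol at ωB97M-V/def2-TZVP//B3LYP-D3(BJ)/def2-SVP in the gas phase, in free energy (harmonic, 1 atm), above the separated molecules. Put as a shift, the barrier, counted from the separated molecules, rises by 13.7 kcal/mol when free energy (harmonic, 1 atm) takes the place of electronic energy at B3LYP-D3(BJ)/def2-SVP in the gas phase. Treating the low modes after Grimme brings a barrier of 27.3 kcal/mol at ωB97M-V/def2-TZVP//B3LYP-D3(BJ)/def2-SVP in the gas phase, in free energy (low modes after Grimme, 1 atm), above the separated molecules. Changing the standard state leaves a barrier of 24.6 kcal/mol at ωB97M-V/def2-TZVP//B3LYP-D3(BJ)/def2-SVP in the gas phase, in free energy (harmonic, 1 M), above the separated molecules. The same change on the Grimme treatment brings a barrier of 25.4 kcal/mol at ωB97M-V/def2-TZVP//B3LYP-D3(BJ)/def2-SVP in the gas phase, in free energy (low modes after Grimme, 1 M), above the separated molecules.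

All of these count from the separated molecules. The complex of the two partners is a starting point of its own. Counted from there, the step faces a barrier of 14.3 kcal/mol at ωB97M-V/def2-TZVP//B3LYP-D3(BJ)/def2-SVP in the gas phase, in electronic energy, above the complex of the two partners. In free energy, the same count gives a barrier of 17.8 kcal/mol at ωB97M-V/def2-TZVP//B3LYP-D3(BJ)/def2-SVP in the gas phase, in free energy (harmonic, 1 atm), above the complex of the two partners. Counted from the complex of the two partners the barrier in electronic energy at B3LYP-D3(BJ)/def2-SVP in the gas phase is 3.4 kcal/mol higher than counted from the separated molecules. One caution: in a basis of this size each partner borrows the other's basis functions once the two are close, which lowers the complex and the transition state by a few kcal/mol against the separated molecules (basis-set superposition).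

Now to where the step leads. The path has a -63.2 kcal/mol reaction energy at ωB97M-V/def2-TZVP//B3LYP-D3(BJ)/def2-SVP in the gas phase, in electronic energy, between the minima at the two ends of the path. The geometry method gives a -63.3 kcal/mol reaction energy at B3LYP-D3(BJ)/def2-SVP in the gas phase, in electronic energy, between the minima at the two ends of the path. The two sides show a -65.9 kcal/mol reaction energy at ωB97M-V/def2-TZVP//B3LYP-D3(BJ)/def2-SVP in the gas phase, in electronic energy, between the separate, relaxed molecules of the two sides. The blind forecast of -52.0 kcal/mol for the reaction energy in electronic energy between the separate, relaxed molecules of the two sides at ωB97M-V/def2-TZVP//B3LYP-D3(BJ)/def2-SVP in the gas phase lies 13.9 kcal/mol over the calculated value.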